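Acetaldehyde and dimethylcarbamic acid combine to a single product: `C[CH:5]=[O:8].C[N:3](C)[C:4](=O)O>>C[CH:5]([O:8][C:4](=O)O)[N:3](C)C`. How high is the barrier of this step, and what is its reaction energy? The answer is wanted in the following convention. The RGD1 data set reports no path followed from this saddle point at a DFT level; it assigned the saddle point to this reaction with a trained classifier. The saddle point and the energies are the set's: electronic energies at B3LYP-D3/TZVP in the gas phase, each side as the set optimised it, each molecule on its own. Ours, at B3LYP-D3(BJ)/def2-SVP on the set's geometries, are the bond orders (Wiberg, IAO basis) and the IAO charges.

Which bonds change? In the reactants N3 is bonded to C4, the carbon of the acid group, and C5 is doubly bonded to O8 in the aldehyde. In the product N3 sits on C5, and O8 links C5 to C4. So N3-C5 forms, C4-O8 forms, and N3-C4 breaks, while C5-O8 drops to a single bond. The aldehyde group has been inserted between the nitrogen and the acid carbon.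

What kind of transition state does that ask for? The four reacting atoms N3, C4, O8 and C5 form a ring of four atoms at the saddle point. The optimised structure has N3-C5 at 1.66 Å and C4-O8 at 1.97 Å and N3-C4 at 1.56 Å at the transition state.

How far has each of the two new bonds come in that picture? The bond orders answer this: N3-C5 has made 70% of its change in bond order, and C4-O8 has made 27% of its change in bond order. For the two side by side, the bond order of N3-C5 at the transition state, 0.70, is larger than that of C4-O8, 0.29.

And the bond that breaks? Here N3-C4 has made 35% of its change in bond order at the transition state, and N3-C5 is further along than N3-C4 at the transition state.

Where does the saddle point stand between the two sides? Over all of them, the three forming and breaking bonds have made 44% of their change in bond order on average at the transition state, and the transition state is central.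

How high is the barrier? The calculation finds a 37.6 kcal/mol barrier above the separate reactants.

What does the way back cost? The computed value is a 42.6 kcal/mol reverse barrier above the product.

What is left as the balance between reactants and product? The data set's energies give a reaction energy that comes to -4.9 kcal/mol.

In short: a barrier of 37.6 kcal/mol above the separate reactants at B3LYP-D3/TZVP; a reaction energy of -4.9 kcal/mol at B3LYP-D3/TZVP.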